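The step is drawn as `C(/C)(=N/NC(c1[cH:2][n:9]ncc1)=O)c1ccccc1O.[CH3:3][Br:8]>>c1ccc(c(c1)/C(C)=N/NC(=O)c1[cH:2][n+:9]([CH3:3])ncc1)O.[Br-:8]`. The substrate carries a six-membered ring with two adjacent nitrogens. One of them, N9, is bonded to C2, and the next ring carbon bears the carbonyl group of an acyl hydrazone side chain. That chain runs on to a phenol ring. C3 is a methyl carbon, and it carries Br8.

Which bonds have to change? N9-C3 forms and C3-Br8 breaks. In the product N9 bears a positive charge, and bromide stands apart as an anion. The step is a substitution of halide by the ring nitrogen of a pyridine-type heteroarene.

How high should the barrier be, judging from the structures alone? The forecaster reasoned that two neutral molecules would have to pull charge apart against the bare Coulomb attraction. The forecaster judged that the adjacent ring nitrogen would leave N9 about as nucleophilic as a simple azine. The acyl hydrazone group should withdraw electrons and raise the barrier slightly. The forecaster mistakenly thought that the group's large conjugated system should also spread the developing positive charge, but the group is attached meta to N9 and cannot share that charge by resonance. The forecaster concluded that these effects would roughly cancel.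

What should the two bonds look like at the saddle point? The forecaster pictured a weak nucleophile and a late transition state. It expected a considerably stretched carbon-bromine bond and a forming nitrogen-carbon bond clearly longer than its final length.

Now for the calculation. OrbMol v2 (a neural network potential) provided the energies and structures. The measure is gas-phase electronic energy, from the isolated molecules, unless said otherwise.

How long are the two bonds at the saddle point? The computed structure shows an N9-C3 length of 1.85 Å and C3-Br8 at 2.53 Å at the saddle, with an angle N9-C3-Br8 of 179° at the saddle point. For comparison, the two outer structures show C3-Br8 at 1.94 Å at the start of the path and N9-C3 measuring 1.45 Å at the product end. The blind forecast of 2.00 Å for N9-C3 at the saddle ended up 0.15 Å too long. The guess of 2.47 Å for C3-Br8 lay 0.06 Å too short.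

How much of each bond is present there? Bond orders (Wiberg) and charges stem from GFN2-xTB. On that measure the saddle point has N9-C3 with a bond order of 0.51 at the transition state and C3-Br8 with a bond order of 0.40.

Which partner gives electrons? The substrate has given up charge at the saddle point, and the bromomethane has taken up charge at the transition state.

How large is the barrier? The computation yields a barrier that comes to 28.7 kcal/mol. The blind forecast of 25.0 kcal/mol for the barrier was 3.7 kcal/mol too low. The path began from one initial conformer. The potential imitates ωB97M-V/def2-TZVPD.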